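`O=C(C(F)(F)F)/[CH:6]=[CH:3]/COC/[CH:4]=[CH:1]/[CH:5]=[CH2:2]`

The forecaster thought first of the trifluoromethyl ketone on C6 when it saw the step `O=C(C(F)(F)F)/[CH:6]=[CH:3]/COC/[CH:4]=[CH:1]/[CH:5]=[CH2:2]>>O=C(C(F)(F)F)[C@H:6]1[CH2:2][CH:5]=[CH:1][C@@H:4]2COC[C@@H:3]21`. The step drawn here, read from left to right, is an intramolecular Diels-Alder reaction. The drawing shows a run of four carbons, C2, C5, C1 and C4, with double bonds at C2-C5 and C1-C4, and C2 is the methylene end of this diene. C4 is tied to C3 through a methylene group, an ether oxygen and a second methylene group. C3 is double-bonded to C6, and the ketone carbon on C6 also bears the trifluoromethyl group. Two bonds form, C2-C6 and C4-C3. In the drawn product C5-C1 rises to a double bond, C2-C5 drops to a single bond, C1-C4 drops to a single bond and C6-C3 drops to a single bond. The product `O=C([C@H]1CC=C[C@@H]2COC[C@@H]21)C(F)(F)F` carries a six-membered carbocycle fused to a five-membered ring that contains the oxygen.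

The forecaster reasoned that the ketone would pull electron density out of the C6-C3 alkene as a very strong electron-withdrawing group. It reasoned that C3 would be the most electrophilic site as the carbon remote from the carbonyl. The diene terminus C4 should be attracted to that site. The forecaster argued that the short ether tether would hold C4 and C3 close from the start. It concluded that C4-C3 should be the shorter contact at the transition state and that C2-C6 should be much the longer one. The forecaster reasoned that the ketone would bring the barrier down, but that the short tether would add a cost in bringing the termini together. It expected the reactant minimum to be a relaxed extended chain. It guessed one figure for the barrier from that balance. The forecaster inferred that the transition state would lie early on the path, with one new bond only begun and the other still short of its final length.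

The height of the climb is the next question. Unless something else is named, barriers are counted from the minimum at the reactant end of the path and given in electronic energy, in the gas phase, at ωB97M-V/def2-TZVP//B3LYP-D3(BJ)/def2-SVP. The calculation gives an 18.5 kcal/mol barrier above the minimum at the reactant end of the path, in electronic energy at ωB97M-V/def2-TZVP//B3LYP-D3(BJ)/def2-SVP in the gas phase. The blind forecast of 20.0 kcal/mol for the barrier in electronic energy above the minimum at the reactant end of the path at ωB97M-V/def2-TZVP//B3LYP-D3(BJ)/def2-SVP in the gas phase came out 1.5 kcal/mol too high, which counts as a hit. Across the whole step comes a reaction energy that comes to -40.3 kcal/mol between the minima at the two ends of the path, in electronic energy at ωB97M-V/def2-TZVP//B3LYP-D3(BJ)/def2-SVP in the gas phase.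

The geometry of the saddle point is the next matter. Its ring fusion is cis, and the ketone is s-cis, with the oxygen of the carbonyl group on the same side of its bond to C6 as the double bond C6-C3. At the methylene end of the diene, the optimised structure has a C2-C6 distance of 2.38 Å at the transition state, and the finished bond comes to a C2-C6 distance of 1.54 Å at the product end of the path. The blind forecast of 2.65 Å for C2-C6 at the transition state came out 0.27 Å too long. The contact at the tethered end stands at a C4-C3 distance of 2.11 Å, beside a C4-C3 distance of 1.54 Å at the product end of the path. The blind forecast of 2.05 Å for C4-C3 at the transition state came out 0.06 Å too short, which counts as a hit.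

Charges are IAO charges and bond orders are Wiberg bond orders in the IAO basis, at B3LYP-D3(BJ)/def2-SVP. Within the diene, the saddle point shows a C2-C5 bond order of 1.52 at the transition state, a C1-C4 bond order of 1.42 and a C5-C1 bond order of 1.40. The two alkene carbons show a C6-C3 bond order of 1.40. For the two forming bonds, the bond order of C2-C6 at the transition state, 0.29, is smaller than that of C4-C3, 0.42. As for the course of the step, along the path the bonds change in one stage. Set against the finished bonds, C2-C6 has made 30% of its change in bond order at the transition state, and C4-C3 has made 42% of its change in bond order. The two forming bonds have made 36% of their change in bond order on average. On the position along the path, the blind forecast that the transition state would be early holds: the transition state is early.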